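`C[N:6]1[C@H](C#N)[CH2:4]1`

The atoms at which the bonds change form a ring of three: N6, C4 and H4. N6 and C4 are already neighbours in the three-membered ring of the reactant `C[N:6]1[C@H](C#N)[CH2:4]1`, which also holds the carbon that carries the cyano group. N6 bears a methyl group, and H4 sits on C4.

What has to happen can be read off the drawn structures. In the product `C[NH+:6]1[C@H](C#N)[CH-:4]1` the hydrogen H4 stands on nitrogen. C4-H4 breaks and N6-H4 forms. The heavy-atom ring stays closed on both sides of the arrow. In the product N6 carries a formal positive charge and C4 a formal negative charge. The whole reaction is `C[N:6]1[C@H](C#N)[CH2:4]1>>C[NH+:6]1[C@H](C#N)[CH-:4]1`.

Three things are open. How is the hydrogen shared between C4 and N6 along the way? Where on the path does the transition state lie? How high is the barrier?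

Two conventions come in ahead of any number. For the energies, the level is B3LYP-D3(BJ)/def2-SVP in the gas phase and the energies are given in electronic energy, unless something else is named; a barrier is counted from the minimum at the reactant end of the path. For the bonds, charges are IAO charges and bond orders are Wiberg bond orders in the IAO basis.

Is there any stop on the way from carbon to nitrogen? The calculation finds that the path has a single stage.

The thing to look at now is H4 and its two distances, one to the carbon it leaves and one to the nitrogen it goes to. The calculation finds that 24% into the stretch of the path in which the bonds change, the electronic energy at B3LYP-D3(BJ)/def2-SVP in the gas phase stands at 59.6 kcal/mol above the minimum at the reactant end of the path; N6-H4 is 1.42 Å long (bond order 0.18), C4-H4 is 1.18 Å long (0.73).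

Where does each of the two bonds reach the midpoint of its change? According to the calculation, C4-H4 is half changed at 45% of the stretch of the path in which the bonds change, and N6-H4 is half changed at 47% of that stretch.

Where does the top of the path stand in relation to these marks? In the calculation, the transition state lies at 55% of that stretch. By the calculation's own measure, judged by how far the bond changes have come, the transition state is late.

Beyond the top, the same two distances are again the thing to watch, along with the energy that remains once H4 is held by nitrogen. The calculation finds that 75% into the stretch of the path in which the bonds change, the electronic energy at B3LYP-D3(BJ)/def2-SVP in the gas phase stands at 68.2 kcal/mol above the minimum at the reactant end of the path; N6-H4 is 1.05 Å long (bond order 0.72), C4-H4 is 1.62 Å long (0.15).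

How high is the top itself? The calculation gives a barrier of 70.1 kcal/mol in electronic energy above the minimum at the reactant end of the path at B3LYP-D3(BJ)/def2-SVP in the gas phase. On the same geometries, the second calculation gives a barrier of 69.1 kcal/mol in electronic energy above the minimum at the reactant end of the path at ωB97M-V/def2-TZVP//B3LYP-D3(BJ)/def2-SVP in the gas phase.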